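A: To the forecaster, the first thing in `C[C:6]1=[CH:8][CH2:9][CH:5]=[C:11](c2ncco2)[CH2:4]1>>C[c:6]1[cH:8][cH:9][cH:5][c:11](-c2ncco2)[cH:4]1.[H][H]` was the pair of hydrogens on the two saturated ring carbons.

B: Name the step and read the atoms for me.

A: As drawn, from left to right, this step is a loss of dihydrogen from a cyclohexa-1,4-diene to an arene.

A: The ring on the left has six carbons. H9 sits on C9 and H4 sits on C4. C9 stands between C8 and C5, and C4 stands between C6 and C11. The two double bonds of the ring are drawn at C6-C8 and C5-C11. A methyl group is attached to C6, and an oxazolyl ring is attached to C11. On the right the six-membered ring is an arene, and dihydrogen stands apart from it. H9-H4 forms, while H9-C9 and C4-H4 break.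

B: What did the forecaster make of the two groups on the ring?

A: It thought the methyl group would donate a little. It thought the oxazolyl ring would withdraw a little. It expected these opposite effects to cancel roughly and the barrier to stay close to that of the unsubstituted ring.

B: And what would fix the height of the barrier?

A: The forecaster reasoned that two carbon-hydrogen bonds would have to break at once, mistaking them for strong ones, though both are doubly allylic and weak for carbon-hydrogen bonds. It argued that the gain from the new arene and the new hydrogen-hydrogen bond would develop only partway along. The forecaster concluded that these two things would fix the barrier.

B: What shape of saddle point would that give?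

A: The forecaster pictured a roughly symmetric transition state. Each carbon-hydrogen bond should be stretched to the same extent. The hydrogen-hydrogen bond should already be short, and it should still be somewhat longer than in free dihydrogen. The forecaster expected the step to be exergonic and substantial bond breaking to be done by then. It concluded that the transition state would be central.

B: Then take the geometry. Where do the two breaking bonds start?

A: The calculation opens with an H9-C9 distance of 1.11 Å at the reactant end of the path and a C4-H4 distance of 1.11 Å.

B: And at the saddle point?

A: The optimised structure has an H9-C9 distance of 1.52 Å at the transition state. The forecast of 1.45 Å for H9-C9 is 0.07 Å shorter than the calculated value and counts as a hit. On the other ring carbon there is a C4-H4 distance of 1.50 Å. H9-C9 at the transition state, 1.52 Å, and C4-H4, 1.50 Å, are about the same.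

B: What about the contact between the two hydrogens?

A: Here the saddle point shows an H9-H4 distance of 1.03 Å at the transition state. The forecast of 1.05 Å for H9-H4 is 0.02 Å longer than the calculated value and counts as a hit. The path closes on an H9-H4 distance of 0.76 Å at the product end of the path.

B: How high is the climb to that structure?

A: Unless the sentence names something else, read every energy as free energy (low modes after Grimme, 1 M) at ωB97M-V/def2-TZVP on geometries from B3LYP-D3(BJ)/def2-SVP in the gas phase and every barrier as measured from the reactant at its lowest located minimum. The step as a whole comes with a -9.3 kcal/mol reaction energy at ωB97M-V/def2-TZVP//B3LYP-D3(BJ)/def2-SVP in the gas phase, in free energy (low modes after Grimme, 1 M), between the separate, relaxed molecules of the two sides. The climb comes out as a 46.8 kcal/mol barrier at ωB97M-V/def2-TZVP//B3LYP-D3(BJ)/def2-SVP in the gas phase, in free energy (low modes after Grimme, 1 M), above the reactant at its lowest located minimum. The blind forecast of 46.0 kcal/mol for the barrier in free energy (low modes after Grimme, 1 M) above the reactant at its lowest located minimum at ωB97M-V/def2-TZVP//B3LYP-D3(BJ)/def2-SVP in the gas phase lies 0.8 kcal/mol under the calculated value and counts as a hit.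

B: What does the bonding look like at that point?

A: The charges are IAO charges and the bond orders are of Wiberg's kind, in the IAO basis, at B3LYP-D3(BJ)/def2-SVP. The three drawn bonds appear in the calculation as H9-C9 with a bond order of 0.44 at the transition state, C4-H4 with a bond order of 0.46 and H9-H4 with a bond order of 0.43.

B: And the ring around them?

A: On the C9 side the ring has C9-C8 with a bond order of 1.19 and C9-C5 with a bond order of 1.21. On the C4 side it has C6-C4 with a bond order of 1.17 and C4-C11 with a bond order of 1.16. The two bonds drawn double in the reactant appear as C8-C6 with a bond order of 1.66 and C11-C5 with a bond order of 1.59.

B: What charges do the departing atoms and their carbons carry?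

A: The path runs from a charge of 0.14 e on H9 at the reactant end of the path to a charge of 0.03 e on H9 at the transition state. The carbon holding that hydrogen has a charge of -0.24 e on C9 at the reactant end of the path, then a charge of -0.15 e on C9 at the transition state. On the opposite side of the ring the calculation has a charge of 0.14 e on H4 at the reactant end of the path, then a charge of 0.03 e on H4 at the transition state. Its carbon has a charge of -0.25 e on C4 at the reactant end of the path, then a charge of -0.15 e on C4 at the transition state.

B: How do the two breaking bonds move along the path?

A: The path has a single stage, and along the path H9-C9 and C4-H4 change together. At the transition state, H9-C9 and C4-H4 are about equally far along. H9-C9 has covered 52% of the way to its product bond order at the transition state, and C4-H4 has covered 50% of the way to its product bond order. H9-H4 has covered 43% of the way to its product bond order. The three forming and breaking bonds have made 48% of their change in bond order on average, with a synchronicity of 0.94 at the transition state.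

B: And the position of the saddle point as a whole?

A: The blind forecast that the transition state would be central holds: the saddle point is central.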